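Which bonds change in the step `C[N:2]([CH3:8])[CH:4](N)[NH:3]N>>C/[N:2]=[CH:4]/N.N[NH:3][CH3:8]`, and what does the calculation give for its barrier?

A carbon-nitrogen bond forms, two carbon-nitrogen bonds break and a carbon-nitrogen single bond becomes a double bond: this step and the other members of its class, steps that start from one molecule, taken from a public data set and computed anew, share this pattern of bonds. In the steps of one class the same bonds change and the same ones share an atom; the members have at most 10 non-hydrogen atoms.

The bond C8-N3 has to be made, C8-N2 and C4-N3 have to be broken, and C4-N2 rises to a double bond. The reactant `C[N:2]([CH3:8])[CH:4](N)[NH:3]N` is an open-chain molecule whose centre C4 carries one hydrogen and three nitrogens: N2, N3 and an amino group. N2 is a tertiary amine nitrogen, bearing C4, the methyl carbon C8 and a second methyl group. N3 bears C4, one hydrogen and a terminal amino group. C8 is a methyl group that passes from N2 to N3 in this one step, while C4 parts from N3. At the saddle point the reacting atoms C8, N2, C4 and N3 form a ring of four atoms. Two molecules leave the step. The new double bond C4-N2 stands in `C/[N:2]=[CH:4]/N`, a formamidine with a methyl group on N2 and the amino group and one hydrogen on C4. The new bond C8-N3 stands in `[CH3:8][NH:3]N`, methylhydrazine, where N3 now bears the methyl carbon, one hydrogen and the amino group.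

Barriers from the minimum at the reactant end of the path, in electronic energy, in the gas phase, on geometries optimised at B3LYP-D3(BJ)/def2-SVP. This step's barrier reads 85.3 kcal/mol at B3LYP/def2-SVP and 84.7 kcal/mol at B3LYP-D3(BJ)/def2-SVP, a move by -0.6 kcal/mol. That move has a median of -0.7 kcal/mol in its class (162 steps computed alike) and runs from -1.6 kcal/mol to +0.2 kcal/mol in eight of ten: this step lies inside that span. A median move of -0.7 kcal/mol is less than the scatter around it: the allowance counts for more than the median; take the barrier at B3LYP/def2-SVP of a next step computed alike and add the median of its class; the barrier at B3LYP-D3(BJ)/def2-SVP should lie within 0.9 kcal/mol of that: in the class itself that held for eight of ten or more of the steps. With nothing added this step's barriers at B3LYP/def2-SVP and at B3LYP-D3(BJ)/def2-SVP lie 0.6 kcal/mol apart; adding the median gives 84.6 kcal/mol and leaves 0.1 kcal/mol: within the allowance. This step is one of the 162 steps counted.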